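What sits on the atoms that have to react, before anything else is claimed? The step as drawn is `C=C[C:7]#[N+:3][O-:4].COC[C:6]#[N:5]>>C=C[c:7]1[n:3][o:4][c:6](COC)[n:5]1`. C7 carries a vinyl group and is triply bonded to N3, which bears the formal positive charge. O4 is joined to N3 and bears the formal negative charge. C6 carries a methoxymethyl group and is triply bonded to N5, and N5 has no further substituent. Partner A is `C=C[C:7]#[N+:3][O-:4]`, which bears N3, O4 and C7, and partner B is `COC[C:6]#[N:5]`, which bears N5 and C6. The step drawn here, read from left to right, is a 1,3-dipolar cycloaddition of a nitrile oxide to a nitrile.

The drawing settles the connections: two bonds form, C7-N5 and O4-C6. The product, `C=C[c:7]1[n:3][o:4][c:6](COC)[n:5]1`, holds a ring of five atoms, with the vinyl group on C7 and the methoxymethyl group on C6. A drawing shows where the atoms end up and leaves the path open. So what has to be known? Does the path pass through one saddle point or through an intermediate? How far has each new bond come at the top? What does the climb cost?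

The path comes first: along the path the bonds change in one stage. Its saddle point has a single imaginary frequency of 408i cm-1. How long are the forming bonds there? The optimised structure has 2.03 Å for C7-N5 and 2.22 Å for O4-C6 at the transition state. For comparison, the ring closes with C7-N5 at 1.38 Å at the product end of the path and O4-C6 at 1.34 Å.

Distances alone leave the amount of bonding open, and a sceptic wants that measured as well. Charges are IAO charges and bond orders are Wiberg bond orders in the IAO basis, at B3LYP-D3(BJ)/def2-SVP. Here the bond order of C7-N5 at the transition state, 0.32, is larger than that of O4-C6, 0.22. C7-N5 has made 27% of its change in bond order at the transition state, and O4-C6 has made 19% of its change in bond order. Where does that place the saddle point between the two ends? The two forming bonds have made 23% of their change in bond order on average, and this is an early transition state. And what of the bonds that were already drawn? The calculation has N3-O4 with a bond order of 1.35 at the transition state, C7-N3 with a bond order of 2.06 and N5-C6 with a bond order of 2.60.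

Does either partner hand electrons to the other on the way up? The calculation places a net charge of -0.01 e on partner A at the transition state and a net charge of 0.01 e on partner B at the transition state. Which pairing of frontier orbitals has the narrower gap? The gap from the HOMO of partner B to the LUMO of partner A at B3LYP-D3(BJ)/def2-SVP, 6.4 eV, is smaller than the gap from the HOMO of partner A to the LUMO of partner B at B3LYP-D3(BJ)/def2-SVP, 6.8 eV.

Now the energies: the level is ωB97M-V/def2-TZVP//B3LYP-D3(BJ)/def2-SVP in the gas phase and the energies are given in free energy (low modes after Grimme, 1 atm), unless something else is named; a barrier is counted from the separated molecules. How high is the pass, and can one method be trusted with the answer? In the calculation, the barrier in free energy (low modes after Grimme, 1 atm) above the separated molecules in the gas phase, always with the saddle point and the minima on both sides as optimised at B3LYP-D3(BJ)/def2-SVP, comes to 21.0 kcal/mol at B3LYP-D3(BJ)/def2-SVP, 24.2 kcal/mol at M06-2X/6-31G(d), 26.0 kcal/mol at ωB97X-D/6-311+G(d,p), 27.3 kcal/mol at ωB97X-D/def2-TZVP and 24.3 kcal/mol at ωB97M-V/def2-TZVP. What does it cost, in electronic energy, to bend each partner into shape, and how much does their contact pay back? Here the 21.8 kcal/mol of electronic energy to distort partner A, the 2.4 kcal/mol of electronic energy to distort partner B and the electronic interaction energy of -16.9 kcal/mol between them add up to the barrier of 7.3 kcal/mol in electronic energy above the separated molecules at B3LYP-D3(BJ)/def2-SVP in the gas phase. Where does the step end? It closes with a reaction energy in free energy (low modes after Grimme, 1 atm) between the separate, relaxed molecules of the two sides at ωB97M-V/def2-TZVP//B3LYP-D3(BJ)/def2-SVP in the gas phase that comes to -41.6 kcal/mol.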